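`CC[C@@H:4](C)[C:5](=O)[N:6]=[N+:7]=[N-:1]>>CC[C@@H:4](C)[N:6]=[C:5]=O.[N:7]#[N:1]`

`COC[C@H:4](C)[C:5](=O)[N:6]=[N+:7]=[N-:1]>>COC[C@H:4](C)[N:6]=[C:5]=O.[N:7]#[N:1]`

As drawn, from left to right, either reaction is a Curtius rearrangement.

The ethyl member and the methoxymethyl member share one reacting core: an acyl azide in which the carbonyl carbon C5 is bonded to the stereocentre C4 and to N6, and N6 begins the azide chain that runs on through N7 to the terminal N1. In both molecules C4 also carries a hydrogen and a methyl group. The same bond changes apply to both reactions: C4-N6 forms, C4-C5 breaks and N6-N7 breaks, all in one drawn step, so one bond forms and two break. C5-N6 rises to a double bond, and N7-N1 rises to a triple bond. The products of each reaction are an isocyanate, in which N6 is bonded to C4 and to C5 and the oxygen remains on C5, and dinitrogen, made up of N7 and N1. The one group that is changed is the remaining substituent on C4: an ethyl group in the ethyl member, a methoxymethyl group in the methoxymethyl member. This group sits directly on C4, a reacting atom that gains one bond and loses another, and it remains on C4 in the isocyanate.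

Gaps of 1.0 kcal/mol or less are left uncalled; the geometries come from the gas phase for both media; the two barriers have the same kind of zero: the reactant at its lowest located minimum; the numbers compared are electronic energies at B3LYP-D3(BJ)/def2-SVP. The barriers in the gas phase are 34.0 kcal/mol for the ethyl member and 35.7 kcal/mol for the methoxymethyl member; between the two lies a gap of 1.7 kcal/mol, the ethyl member being the lower. For the ethyl member the barrier in a conductor-like polarizable continuum model of toluene is 33.3 kcal/mol, for the methoxymethyl member it is 34.9 kcal/mol: the two lie 1.6 kcal/mol apart, and the ethyl member has the lower barrier. Set against the gas phase, the conductor-like model of toluene moves the ethyl member's barrier by -0.7 kcal/mol and the methoxymethyl member's by -0.8 kcal/mol; with its sign, as the methoxymethyl member's barrier less the ethyl member's, the gap reads +1.7 kcal/mol and then +1.6 kcal/mol: a move of 0.1 kcal/mol. With 238 pairs of 183 reactions of this class counted, the median size of a barrier's move is 0.8 kcal/mol, that of a gap's move 0.1 kcal/mol; 0.3 kcal/mol or less is the move of eight gaps in ten; 100 of the pairs have a gap that is called in the gas phase: in the conductor-like model of toluene the order is kept in 91 of these, turned round in none and too close to call in 9; this pair is among those counted. With a further pair of the class in view, take the gap in the gas phase as the estimate of the gap in the conductor-like model of toluene, usually to within 0.3 kcal/mol; a single barrier is another matter: its median move, 0.8 kcal/mol, is at least twice the gap's, 0.1 kcal/mol; how true the continuum model is lies outside these numbers. With 0.1 kcal/mol, the move of this pair's gap lies within the allowance of 0.3 kcal/mol; the pair's order holds: the ethyl member has the lower barrier in the gas phase and in the conductor-like model of toluene.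

How often such an estimate holds was counted on some computed cases of the class; for further cases it may hold less often.

With the geometries unchanged, a better level, ωB97M-V/def2-TZVP, gives gas-phase barriers of 26.1 kcal/mol for the ethyl member and 27.9 kcal/mol for the methoxymethyl member.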